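`CC(C)/[N:1]=[CH:9]/[O:6][C:4](C)=O>>CC(C)[N:1]([C:4](C)=O)[CH:9]=[O:6]`

`C[C:4](=O)[O:6]/[CH:9]=[N:1]/CC#N>>C[C:4](=O)[N:1](CC#N)[CH:9]=[O:6]`

The two reactions shown share their class: either one, taken from left to right as drawn, is a Mumm rearrangement.

The isopropyl member and the cyanomethyl member share their reacting atoms: N1, C4, O6 and C9. On the left-hand side of each stands a single molecule in which the acetyl carbon C4 is bonded to O6, O6 to the CH carbon C9, and C9 by a double bond to N1. On the right-hand side of each stands a single molecule in which N1 carries an acetyl group and a formyl group. The right-hand side has the new N1-C4 bond, and the O6-C4 bond is gone. C9-O6 rises to a double bond, and C9-N1 drops to a single bond. The one changed group is the substituent on N1, isopropyl in the isopropyl member and cyanomethyl in the cyanomethyl member. On both sides it stands directly on N1, an atom whose bonds change. The cyano group of the cyanomethyl member stands one atom off, on the methylene carbon bonded to N1.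

Gas phase and electronic energy are common to the four reaction energies; lower means more negative or less positive, and a lower member is named only where the two differ by more than 1.0 kcal/mol; one definition serves both members: right-hand side less left-hand side, taken between the reactant and the product, each at its lowest located minimum; the four numbers rest on the structures optimised at B3LYP-D3(BJ)/def2-SVP. The reaction energies at B3LYP/def2-SVP are -13.3 kcal/mol (the isopropyl member) and -15.4 kcal/mol (the cyanomethyl member), so that the cyanomethyl member lies 2.1 kcal/mol lower. For the reaction energy at B3LYP-D3(BJ)/def2-SVP the calculation returns -16.6 kcal/mol for the isopropyl member and -18.0 kcal/mol for the cyanomethyl member; the cyanomethyl member's reaction energy is the lower of the two, by 1.4 kcal/mol. On paper, the cyanomethyl member's reaction forwards and the isopropyl member's backwards add up to an exchange, whose energy is the cyanomethyl member's reaction energy less the isopropyl member's. The shifts from B3LYP/def2-SVP to B3LYP-D3(BJ)/def2-SVP are -3.3 kcal/mol (the isopropyl member) and -2.6 kcal/mol (the cyanomethyl member); with its sign, the difference is -2.1 kcal/mol before and -1.4 kcal/mol after the change, 0.7 kcal/mol apart. For this class the count runs over 141 pairs, which draw on 117 reactions: one reaction energy shifts by 2.5 kcal/mol and a pair's difference by 0.8 kcal/mol (median sizes); in eight pairs out of ten the difference changes by 1.5 kcal/mol at most; a lower member can be named at B3LYP/def2-SVP in 108 pairs: at B3LYP-D3(BJ)/def2-SVP the same member is lower in 97, the other in none, and the call is too close in 11; this pair is one of the pairs counted for the class. On a further pair from this class, no correction is applied: the difference at B3LYP/def2-SVP is taken over at B3LYP-D3(BJ)/def2-SVP, and eight times out of ten that misses by 1.5 kcal/mol or less; in 97 of the 108 ranked pairs the lower member stays the same; one reaction energy alone shifts by 2.5 kcal/mol in the median, at least double the 0.8 kcal/mol of a difference; the accuracy of either level is not what these counts test. The rule, applied to this pair, misses by 0.7 kcal/mol, within the 1.5 kcal/mol allowed; the ranking is the same both times: the cyanomethyl member lies lower at B3LYP/def2-SVP and at B3LYP-D3(BJ)/def2-SVP.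

How often such an estimate holds was counted on some computed cases of the class; for further cases it may hold less often.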